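`FC(F)[C:9]#[N+:5][S-:7].CCN(C)[C:1]#[N:4]`

Two bonds to make, C9-N4 and S7-C1, and none to break outright, as drawn for the ethyl member: `FC(F)[C:9]#[N+:5][S-:7].CCN(C)[C:1]#[N:4]>>CCN(C)[c:1]1[s:7][n:5][c:9](C(F)F)[n:4]1`. C9 carries the difluoromethyl group and is triply bonded to N5, and N5 holds S7. In the other molecule, C1 is triply bonded to N4. The product `CCN(C)[c:1]1[n:4][c:9](C(F)F)[n:5][s:7]1` has a five-membered ring with one sulfur and two nitrogens. The triple bonds C9-N5 and N4-C1 both end up as ring bonds.

Now the one change. The phenyl member starts from `CN([C:1]#[N:4])c1ccccc1` where the ethyl member starts from `CCN(C)[C:1]#[N:4]`, and both share `FC(F)[C:9]#[N+:5][S-:7]`. Ethyl is swapped for phenyl on the amine nitrogen. That nitrogen gains no bond itself, but it is attached to C1, an atom that does gain one. The varied group therefore stands next to a reacting atom, and S7 and C9 both sit on the other molecule.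

Open questions: what does the swap do to the barrier, what happens at C1, what happens at the other new bond, and where does each member end up?

Energy convention for these notes: what follows is electronic energy at ωB97M-V/def2-TZVP on geometries from B3LYP-D3(BJ)/def2-SVP in the gas phase wherever nothing else is named, with each barrier counted from the separated molecules. Barrier comes first. From the ethyl member to the phenyl member the barrier in electronic energy above the separated molecules at ωB97M-V/def2-TZVP//B3LYP-D3(BJ)/def2-SVP in the gas phase goes up by 3.3 kcal/mol, from 3.1 kcal/mol to 6.4 kcal/mol.

On to the saddle points, starting at the atom beside the swapped group. C1 receives S7, and the question is how long S7-C1 is in each member. S7-C1 at the transition state of the phenyl member, 2.85 Å, is shorter than that bond at the transition state of the ethyl member, 3.10 Å. Bond orders come in now: the bond orders are of Wiberg's kind, in the IAO basis, at B3LYP-D3(BJ)/def2-SVP. How far has S7-C1 come in each member? The share of its change in bond order that S7-C1 has made at the transition state of the ethyl member, 11%, is smaller than that at the transition state of the phenyl member, 17%.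

Then the other new bond. N4 is the end atom of the cyano group, one atom past C1, and it meets C9 of the other molecule. What is the C9-N4 distance at each saddle point? C9-N4 at the transition state of the ethyl member, 1.90 Å, is shorter than that bond at the transition state of the phenyl member, 2.02 Å. And how far has this bond come? The share of its change in bond order that C9-N4 has made at the transition state of the ethyl member, 31%, is larger than that at the transition state of the phenyl member, 25%.

Where on the path do the two saddle points sit? Here the transition state is early in both members.

Now the end of the step, at the finished ring: the reaction energy in electronic energy between the separate, relaxed molecules of the two sides at ωB97M-V/def2-TZVP//B3LYP-D3(BJ)/def2-SVP in the gas phase for the ethyl member, -74.5 kcal/mol, is lower than that for the phenyl member, -71.6 kcal/mol.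

For a look at how far the effect hangs on the method, the barrier in electronic energy above the separated molecules at B3LYP-D3(BJ)/def2-SVP in the gas phase for the ethyl member, -1.0 kcal/mol, is lower than that for the phenyl member, 2.3 kcal/mol.

And the S7-C1 distance at the transition state, does it go with the barrier in this pair?

In this pair the lower barrier in electronic energy above the separated molecules at ωB97M-V/def2-TZVP//B3LYP-D3(BJ)/def2-SVP in the gas phase goes with the longer S7-C1 distance at the transition state.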